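Which bonds change in the step `C=[CH:3][C:9]1(C)[N:8]=[C:2]1N>>C=[CH:3][C:2]1(N)[N:8]=[C:9]1C`, and what does each reacting atom bear on either side of it? A carbon-carbon bond forms, a carbon-carbon bond breaks, a carbon-nitrogen single bond becomes a double bond and a carbon-nitrogen double bond becomes a single bond: this step and the other members of its class, steps that start from one molecule, taken from two public data sets and computed anew, share this pattern of bonds. The class takes in which changing bonds share an atom and leaves out all else in a structure; in size the members go up to 10 non-hydrogen atoms.

On the reactant side, C9 carries a methyl group and a vinyl group, and C2 carries an amino group. Both carbons belong to a three-membered ring closed by N8. The vinyl group is attached through C3, which bears one hydrogen and the terminal methylene carbon. C9 has four single bonds, to C3, the methyl carbon, N8 and C2. C2 has a double bond to N8 and single bonds to C9 and the amino nitrogen. N8 bears neither a hydrogen nor a substituent. In the step, C9-C3 breaks and C2-C3 forms, and C3 is the atom that these two bonds share. Within the ring, C9-N8 rises to a double bond and C2-N8 drops to a single bond, and N8 is the atom shared by these two. In the product, C2 is the saturated ring carbon, bearing the amino group and the vinyl group, and C9 is the doubly bonded ring carbon, bearing the methyl group.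

In this class one molecule passes through the saddle point; level, geometries and harmonic frequencies: B3LYP-D3(BJ)/def2-SVP, gas phase; both barriers count from the minimum at the reactant end of the path. No vibration is ever at rest; what all of them keep at absolute zero is the zero-point energy, and its change enters the barrier. This step has an electronic barrier of 81.3 kcal/mol; with zero-point energy it stands at 78.6 kcal/mol: a correction of -2.7 kcal/mol. 139 of this class's steps give a median correction of -2.6 kcal/mol; their middle four fifths span -3.7 kcal/mol to -1.7 kcal/mol; the step told here lies inside that range. With 2.6 kcal/mol taken off, the electronic barrier met the barrier with zero-point energy within 1.1 kcal/mol in at least four of five counted steps; the same serves for a further step of the class. For this step the median correction gives 78.7 kcal/mol, the computed barrier 78.6 kcal/mol: a gap of 0.1 kcal/mol, inside the margin.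

How often such an estimate holds was counted on some computed cases of the class; for further cases it may hold less often.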